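Bonds to make, read off `Clc1ccc([C:7]#[N+:9][S-:3])cc1.c1cc([C:2]#[CH:8])co1>>Clc1ccc(-[c:7]2[n:9][s:3][cH:8][c:2]2-c2ccoc2)cc1`: C7-C2 forms and S3-C8 forms, and nothing breaks outright. As drawn, from left to right, this step is a 1,3-dipolar cycloaddition of a nitrile sulfide to an alkyne.

The nitrile sulfide `[S-:3][N+:9]#[C:7]c1ccc(Cl)cc1` offers a chain of three reacting atoms: C7, N9 and S3. C7 is triple-bonded to N9, N9 carries the formal plus charge, and S3, bonded to N9 alone, carries the formal minus charge. On its other side C7 bears a benzene ring, with a chlorine para to C7. C7 is one end of the dipole and S3 is the other.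

The alkyne `[CH:8]#[C:2]c1ccoc1` is a terminal one. C8 bears the hydrogen, and C2 bears a furan ring, attached through a ring carbon beta to the oxygen. As drawn, the pairing is specific: C7 bonds to the substituted alkyne carbon C2, and S3 bonds to the hydrogen-bearing carbon C8.

Beyond the two new bonds, C7-N9 and C2-C8 also change: each is triple on the left, and each loses bond order on the right. The formal charges on N9 and S3 are gone on the right, and the product is neutral as drawn.

The product holds one new five-membered ring, an isothiazole, with nitrogen and sulfur adjacent. In it C7 keeps the chlorophenyl group, C2 keeps the furan ring, C8 keeps its hydrogen, and S3 now has N9 and C8 as its two neighbours.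

The geometries come from B3LYP-D3(BJ)/def2-SVP; the barriers, electronic energies in the gas phase, count from the separated molecules. This step's barrier reads 12.7 kcal/mol at M06-2X/def2-TZVP and 10.3 kcal/mol at ωB97M-V/def2-TZVP, a move by -2.4 kcal/mol. Over 298 steps of the class, computed alike, that change has a median of -1.8 kcal/mol; its middle eight tenths run from -2.5 kcal/mol to -1.2 kcal/mol: this step lies inside that span. A next step of this class computed alike: its barrier at M06-2X/def2-TZVP plus the class's median, give or take 0.7 kcal/mol, is what to expect at ωB97M-V/def2-TZVP: it held in eight of ten or more of these steps. For this step too the sum came within the allowance: 10.9 kcal/mol, 0.6 kcal/mol from its barrier at ωB97M-V/def2-TZVP.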